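Seeing `[H]/[N:8]=[CH:3]\N.CC/[C:4](=[N:2]/[H])[CH3:7]>>CC[C:4]#[N:2].N[CH:3]([NH2:8])[CH3:7]`, the forecaster pictured a double group transfer through a cyclic arrangement of atoms. Partner A is `[H]/[N:2]=[C:4](\[CH3:7])CC`, which bears N2, C4, H2 and C7, and partner B is `[H]/[N:8]=[CH:3]\N`, which bears C3 and N8. In partner A the carbon C4 carries an ethyl group, the methyl carbon C7 and a double bond to N2, and N2 carries H2. In partner B the carbon C3 carries one hydrogen, an amino group and a double bond to N8. On the product side stand two molecules: in one, C4 keeps the ethyl group and is triply bonded to N2; in the other, C3 is bonded to C7, the amino group, N8 and one hydrogen, with the former H2 now on N8. Two bonds form, C3-C7 and N8-H2, and two break, C7-C4 and H2-N2. The C4-N2 double bond becomes a triple bond, and C3-N8 drops to a single bond. The atoms C3, C7, C4, N2, H2 and N8 make up the ring of six atoms that the reacting atoms form at the transition state.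

The forecaster reasoned that the cost of the step would lie in the methyl carbon. It argued that C7 would have to sit roughly midway between C4 and C3 with two long, weak partial bonds. It reasoned that this carbon would have no lone pair or low-lying orbital to soften the crossing. The forecaster judged that the amino group on C3 would make that carbon electron rich and would not especially welcome a nucleophilic carbon. The ethyl group on C4 was thought to give only mild stabilization to the developing nitrile carbon. The passage of the proton between the two nitrogens was thought to be easy and to do little to lower the cost of the carbon migration. The forecaster concluded that the barrier would stand above those of ordinary pericyclic hydrogen transfers. The forecaster expected C7-C4 to be stretched at the crossing and C3-C7 to be of similar length. H2-N2 should be only moderately elongated. The forecaster inferred a transition state near the middle of the path from the two nearly equal partial carbon bonds and from an overall reaction that would not be strongly downhill.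

Now to the calculation. Unless something else is named, an energy here is an electronic energy at ωB97M-V/def2-TZVP on geometries from B3LYP-D3(BJ)/def2-SVP in the gas phase, and a barrier is counted from the separated molecules. The step as a whole comes with a -3.6 kcal/mol reaction energy in electronic energy between the separate, relaxed molecules of the two sides at ωB97M-V/def2-TZVP//B3LYP-D3(BJ)/def2-SVP in the gas phase. Partner by partner, the 128.6 kcal/mol of electronic energy to distort partner A, the 9.6 kcal/mol of electronic energy to distort partner B and the electronic interaction energy of -78.2 kcal/mol between them add up to the barrier of 60.0 kcal/mol in electronic energy above the separated molecules at B3LYP-D3(BJ)/def2-SVP in the gas phase. A second figure for the climb is a barrier in electronic energy above the separated molecules at ωB97M-V/def2-TZVP//B3LYP-D3(BJ)/def2-SVP in the gas phase that comes to 67.4 kcal/mol. The blind forecast of 52.0 kcal/mol for the barrier in electronic energy above the separated molecules at ωB97M-V/def2-TZVP//B3LYP-D3(BJ)/def2-SVP in the gas phase lies 15.4 kcal/mol under the calculated value.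

The frontier orbitals of the two molecules come next: the gap from the HOMO of partner B to the LUMO of partner A at B3LYP-D3(BJ)/def2-SVP, 6.7 eV, is smaller than the gap from the HOMO of partner A to the LUMO of partner B at B3LYP-D3(BJ)/def2-SVP, 8.0 eV. By bond order is meant the Wiberg bond order in the IAO basis, by charge the IAO charge, at B3LYP-D3(BJ)/def2-SVP. For the charge carried by each molecule, partner B has given up 0.26 e of charge at the transition state, and partner A has taken up 0.26 e of charge at the transition state.

The transition state itself is a saddle point with a single imaginary frequency of 467i cm-1. The carbon bond that breaks runs from C7-C4 at 1.52 Å at the reactant end of the path to C7-C4 at 2.24 Å at the transition state. The forecast of 2.10 Å for C7-C4 is 0.14 Å shorter than the calculated value and counts as a hit. The bond that H2 leaves runs from H2-N2 at 1.03 Å at the reactant end of the path to H2-N2 at 1.64 Å at the transition state. The forecast of 1.25 Å for H2-N2 is 0.39 Å shorter than the calculated value. The new carbon bond stands at C3-C7 at 2.41 Å and ends at C3-C7 at 1.53 Å at the product end of the path. The new bond to H2 stands at N8-H2 at 1.07 Å at the transition state and ends at N8-H2 at 1.02 Å at the product end of the path. The imaginary mode spreads over these bonds: of the stretching of the four forming and breaking bonds in the imaginary mode, C7-C4 makes up 42%, and of the stretching of the four forming and breaking bonds in the imaginary mode, C3-C7 makes up 30%. Of the stretching of the four forming and breaking bonds in the imaginary mode, H2-N2 makes up 24%, and of the stretching of the four forming and breaking bonds in the imaginary mode, N8-H2 makes up 4%.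

How far has each bond come? C3-C7 has covered 29% of the way to its product bond order at the transition state, and N8-H2 has covered 79% of the way to its product bond order. For the two bonds that break, C7-C4 has covered 66% of the way to its product bond order, and H2-N2 has covered 82% of the way to its product bond order. On average the four forming and breaking bonds stand at 64% of their change in bond order, with a synchronicity of 0.82 at the transition state. Along the path the bonds change in one stage. As to the place of the saddle point on the path, the blind forecast that the transition state would be central does not hold: the transition state is late.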